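`c1coc([C:6]2=[CH:5][CH:8]=[CH:9][C@H:2]2[SiH3:3])c1>>c1coc([C@@:6]2([SiH3:3])[CH:2]=[CH:9][CH:8]=[CH:5]2)c1`

`F[C:6]1=[CH:5][CH:8]=[CH:9][C@H:2]1[SiH3:3]>>F[C@:6]1([SiH3:3])[CH:5]=[CH:8][CH:9]=[CH:2]1`

As drawn, from left to right, either reaction is a [1,5]-sigmatropic shift of a silyl group around a cyclopentadiene ring.

In both the 2-furyl member and the fluoro member, the five-membered carbon ring and its silyl group are common to the drawing. Each reactant is a cyclopentadiene with double bonds between C6 and C5 and between C8 and C9. C2 is the saturated ring atom, bearing the silyl group and a hydrogen, and C6 is its ring neighbour. The bond changes are the same in the two reactions: Si3-C6 forms and Si3-C2 breaks. Around the ring, C2-C9 and C5-C8 each rise to a double bond, while C6-C5 and C8-C9 each drop to a single bond. One group separates the members, the substituent on C6. In the 2-furyl member, C6 carries a furan ring, joined through the ring carbon next to its oxygen; in the fluoro member, C6 carries a fluorine atom. This group sits on the atom that gains the bond to silicon and next to C2, the atom that loses it. Each product is again a cyclopentadiene, now with C6 as the saturated ring atom, bearing both the silyl group and the varied group, and with double bonds between C2 and C9 and between C5 and C8.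

The kind of energy and the medium stay the same throughout: electronic energy, in the gas phase; the two barriers have one kind of zero: the reactant at its lowest located minimum; no structure is optimised anew for either level: the geometries are those of B3LYP-D3(BJ)/def2-SVP; at 1.0 kcal/mol or less a gap counts as too close to call.

At B3LYP-D3(BJ)/def2-SVP the calculation gives 18.2 kcal/mol for the 2-furyl member and 19.8 kcal/mol for the fluoro member; between the two lies a gap of 1.6 kcal/mol, the 2-furyl member being the lower.

At B3LYP-D3(BJ)/def2-TZVP one finds a barrier of 18.2 kcal/mol for the 2-furyl member and of 19.1 kcal/mol for the fluoro member; with 0.9 kcal/mol between the two, the barriers are too close to call.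

Set against B3LYP-D3(BJ)/def2-SVP, B3LYP-D3(BJ)/def2-TZVP moves the 2-furyl member's barrier by 0.0 kcal/mol and the fluoro member's by -0.7 kcal/mol; the fluoro member's barrier less the 2-furyl member's makes a gap of +1.6 kcal/mol before the change and of +0.9 kcal/mol after, a move of 0.7 kcal/mol.

Across 132 counted pairs of 107 reactions in this class, the median size of a barrier's move is 0.4 kcal/mol, that of a gap's move 0.3 kcal/mol; 0.6 kcal/mol or less holds for eight of ten gaps; where the gap is called at B3LYP-D3(BJ)/def2-SVP, in 98 pairs, the order holds at B3LYP-D3(BJ)/def2-TZVP in 93, turns in none and is too close to call in 5; the count holds this pair too.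

Should a further pair of this class come up, take the gap at B3LYP-D3(BJ)/def2-SVP as the estimate of the gap at B3LYP-D3(BJ)/def2-TZVP, usually to within 0.6 kcal/mol; against a gap's 0.3 kcal/mol, a barrier's own median move is 0.4 kcal/mol: more, but not twice as much; the 0.6 kcal/mol comes from the spread of the gaps' moves and holds nothing of the error of either level.

Worked on this pair: a move of 0.7 kcal/mol, beyond the 0.6 kcal/mol that eight of ten keep; the 2-furyl member has the lower barrier at B3LYP-D3(BJ)/def2-SVP; at B3LYP-D3(BJ)/def2-TZVP the two are too close to call.

How often such an estimate holds was counted on some computed cases of the class; for further cases it may hold less often.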